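In `C[Si](C)(C)O[C:2]1=[CH:7][CH2:5][O:1][S@@:8](=O)[CH2:9]1>>C[Si](C)(C)O[C:2]([CH:7]=[CH2:5])=[CH2:9].O=[S:8]=[O:1]`, the group on the left that catches the eye is the trimethylsilyloxy group, and it sits on C2, one end of the ring's one carbon-carbon double bond, C2-C7. C7 carries a single hydrogen and has no substituent beyond the ring. Each end of that double bond has a methylene neighbour: C9 stands next to C2, and C5 stands next to C7. The two methylene carbons are tied to the sulfur part of the ring in different ways: C9 is bonded directly to S8, while C5 is bonded to O1, which is bonded to S8. S8 also carries a doubly bonded oxygen outside the ring and is a stereocentre as drawn. The six-membered ring runs C2, C7, C5, O1, S8, C9.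

The step drawn here, read from left to right, is a retro-hetero-Diels-Alder loss of sulfur dioxide from a sultine to a diene.

Reading the two sides against each other, two bonds break: C9-S8 and C5-O1. These are the two single bonds that hold the sulfur part in the ring. C9-C2 rises to a double bond, C7-C5 rises to a double bond, and C2-C7 drops to a single bond. O1-S8 rises to a double bond. The open-chain diene `[CH2:5]=[CH:7][C:2](=[CH2:9])O[Si](C)(C)C` now has methylene ends at C9 and C5, and its trimethylsilyloxy group stays on the inner carbon C2. S8 leaves with O1 and its other oxygen as `O=S=O`, bonded to no carbon.

The geometries come from B3LYP-D3(BJ)/def2-SVP; the barriers, electronic energies in the gas phase, count from the reactant at its lowest located minimum. The transition state computed for this step is the exo one; the endo one lies lower in energy. 23.8 kcal/mol at M06-2X/def2-TZVP, 22.7 kcal/mol at ωB97M-V/def2-TZVP: this step's barrier moves by -1.1 kcal/mol between the two. The 105 steps of its class computed alike show -0.4 kcal/mol in the median for that change, eight of ten between -1.0 kcal/mol and +0.3 kcal/mol: this step lies under the lower end of that span. A small median move, -0.4 kcal/mol: what counts on a next step of this class computed alike is the allowance, 0.7 kcal/mol around the barrier at M06-2X/def2-TZVP with the median added: it held in eight of ten or more of these steps. For this step too the sum came within the allowance: 23.4 kcal/mol, 0.7 kcal/mol from its barrier at ωB97M-V/def2-TZVP; that allowance is the span's longer side: a step can lie beyond the nearer end of the span and within the allowance; with nothing added the two barriers lie 1.1 kcal/mol apart; this step is itself among the 105 steps counted.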